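I start at the reactant end, with every bond still as drawn. The molecule is `C[C:7](C)=[CH:3][CH2:2][O:6][CH:8]=[CH2:1]`. I walk the chain. C1 is the terminal methylene of the vinyl group, double bonded to C8. C8 carries O6. O6 is joined to the methylene C2. C2 is joined to C3, and C3 is double bonded to C7, which carries two methyl groups. That gives a chain of six reacting atoms, with C1 at one end and C7 at the other.

Now the product, `C[C:7](C)([CH2:1][CH:8]=[O:6])[CH:3]=[CH2:2]`. I compare atom by atom. C1-C7 forms. O6-C2 breaks. C8-O6 rises to a double bond, so an aldehyde appears. C2-C3 rises to a double bond, so a new vinyl group appears. C1-C8 drops to a single bond. C3-C7 drops to a single bond. C7 ends up with four carbon neighbours. Six bonds change, and the reacting atoms close a ring of six atoms at the transition state, in a boat shape.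

I write down what is open. Where on the path does the transition state lie? How high is it? Do the new carbon-carbon bond and the old carbon-oxygen bond change together, or one after the other?

I need conventions before any number. For bonds, bond orders are Wiberg bond orders in the IAO basis. For energies, barriers are counted from the minimum at the reactant end of the path; unless something else is named they are given in electronic energy, in the gas phase, at B3LYP-D3(BJ)/def2-SVP.

I move along the path and stop at the top. I want the two ends of the chain and the ether link side by side here. The calculation finds that at 42% of the stretch of the path in which the bonds change the electronic energy at B3LYP-D3(BJ)/def2-SVP in the gas phase is 32.2 kcal/mol above the minimum at the reactant end of the path, with C1-C7 at 2.50 Å (bond order 0.26), O6-C2 at 2.05 Å (0.33). As for the place of the top, the transition state comes at 42% of the stretch of the path in which the bonds change.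

How high, then? For the climb the calculation gives a barrier of 32.2 kcal/mol in electronic energy above the minimum at the reactant end of the path at B3LYP-D3(BJ)/def2-SVP in the gas phase. On the same geometries it also gives a barrier of 38.4 kcal/mol in electronic energy above the minimum at the reactant end of the path at ωB97M-V/def2-TZVP//B3LYP-D3(BJ)/def2-SVP in the gas phase.

I go on past the top, toward the product end. I keep my eyes on the same two contacts: the gap between the vinyl methylene and the dimethyl carbon, and the gap between the oxygen and its former methylene. The calculation shows that at 73% of the stretch of the path in which the bonds change the electronic energy at B3LYP-D3(BJ)/def2-SVP in the gas phase is 22.4 kcal/mol above the minimum at the reactant end of the path, with C1-C7 at 2.10 Å (bond order 0.64), O6-C2 at 2.35 Å (0.08).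

One question is left, the sequence of the two main events. I take each bond by its own marker on the path. For the link to oxygen, O6-C2 is half changed at 32% of the stretch of the path in which the bonds change. For the new link between the chain ends, C1-C7 is half changed at 60% of that stretch. On the sequence the calculation is plain: along the path O6-C2 changes before C1-C7.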